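At the reactant end of the path, before any bond has started to change, there is one molecule and no partner: an amide with a silyl group on its nitrogen. The step as drawn reads `C[N:6]([C:5](c1ccc([N+](=O)[O-])cc1)=[O:3])[SiH:4](C)C>>C/[N:6]=[C:5](\c1ccc([N+](=O)[O-])cc1)[O:3][SiH:4](C)C`.

The step drawn here, read from left to right, is a 1,3-shift of a silyl group from nitrogen to oxygen.

What sits on the reacting atoms at this end? N6 has three single bonds: one to a methyl group, one to the carbonyl carbon C5 and one to the silicon Si4. C5 is double-bonded to O3 and also bears a benzene ring, and that ring carries a nitro group in the para position. Si4 bears one hydrogen and two methyl groups, and its fourth bond goes to N6.

Which atoms make up the reacting part of the molecule? There are four of them: Si4, N6, C5 and O3. They are linked as an open chain, with silicon at one end and oxygen at the other. In the reactant, O3 is bonded to C5 alone, and Si4 has no bond to it.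

Which bonds change between the two ends? One bond forms and one breaks. Si4-O3 forms as a new bond, and Si4-N6 breaks. The two bonds of the middle of the chain change as well: N6-C5 rises to a double bond, and C5-O3 drops to a single bond.

What stands at the product end? The molecule there is `C/N=C(/O[SiH](C)C)c1ccc([N+](=O)[O-])cc1`. Its silicon is now bonded to oxygen, and its central carbon has a double bond to nitrogen and a single bond to oxygen. The nitrogen has two neighbours in place of three: the central carbon and its methyl group.

What stays as it was? The methyl group on N6, the nitro-bearing benzene ring on C5, and the hydrogen and two methyl groups on Si4 are all drawn unchanged on both sides. No atom enters and none leaves, so reactant and product are isomers.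

Where between these two ends does the saddle point stand?

How far a bond has come means the share that it has made of its change in Wiberg bond order between the path's two ends; energies are electronic, at B3LYP-D3(BJ)/def2-SVP, in the gas phase, counted from the minimum at the reactant end of the path. This step's barrier is 15.1 kcal/mol and its reaction energy +3.2 kcal/mol. The saddle point has Si4-O3 at 2.00 Å (bond order 0.40) and Si4-N6 at 2.02 Å (bond order 0.46).

48%: so far, on the mean, the two forming and breaking bonds have come at the saddle point; over 46 steps of the class, computed alike, the median is 51%, and the middle eight tenths run from 48% to 55%: this step lies at the lower edge of that span, within a point of its end. Of these steps the half with a reaction energy of +9.2 kcal/mol or under has its saddle points at a median of 49%, the other half at 53%: in this class the bonds have come less far at the saddle points of the less uphill steps; this step is of the less uphill half. Three classes computed alike, in the order of their median reaction energies, each with that median and with the median of how far the bonds have come at its saddle points: 67 steps of the kind a diimide reduction of an alkyne: -89.5 kcal/mol, 15%; 434 steps of the kind a 1,3-dipolar cycloaddition of an azide to an alkene: -21.0 kcal/mol, 35%; this step's own class, 46 steps: +9.2 kcal/mol, 51%. Within 4 points of the median of this step's class: there lie eight of ten or more of its steps, and so much a next step of the class has to allow for; less far the less uphill that next step is.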